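`COC[N:4]=[N+:8]=[N-:1].COCC[C:5]#[CH:3]>>COCC[c:5]1[n:1][n:8][n:4](COC)[cH:3]1`

`COC[N:4]=[N+:8]=[N-:1].COC(=O)OC[C:5]#[CH:3]>>COC[n:4]1[n:8][n:1][c:5](COC(=O)OC)[cH:3]1`

One class holds both reactions shown: taken from left to right as drawn, either one is a 1,3-dipolar cycloaddition of an azide to an alkyne.

One group distinguishes the two reactions: the methoxymethyl member carries a methoxymethyl group at the position where the methoxycarbonyloxy member carries a methoxycarbonyloxy group. In both members the left-hand side holds two separate molecules. One is the same azide, with the chain N4, N8, N1 and a methoxymethyl group on N4. The other is an alkyne, with C3 bearing hydrogen and C5 bearing a methylene carbon. The right-hand side of each member holds a single molecule, built around a five-membered triazole ring of N4, N8, N1, C5 and C3. Two bonds are new on that side, N4-C3 and N1-C5, and no link between atoms is gone. C3-C5 is a triple bond on the left-hand side and a ring bond on the right-hand side; N8-N1 is a bond of the azide chain on the left-hand side and a ring bond on the right-hand side. The changed group sits further off from the atoms whose bonds change: on both sides it stands on the methylene carbon attached to C5, one atom away from C5.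

In the solvent model no structure is relaxed again: reactants and products stand as optimised in the gas phase; either member's reaction energy is a difference between the separate, relaxed molecules of the two sides: right-hand side less left-hand side; the level B3LYP-D3(BJ)/def2-SVP and electronic energy are common to the four reaction energies; lower means further towards the negative; at 1.0 kcal/mol or less apart, two reaction energies are too close to call.

In the gas phase, -76.0 kcal/mol is computed as the reaction energy of the methoxymethyl member, -79.0 kcal/mol as that of the methoxycarbonyloxy member: a difference of 3.0 kcal/mol, and the methoxycarbonyloxy member lies lower.

Taken in a conductor-like polarizable continuum model of toluene, the reaction energy is -76.4 kcal/mol in the methoxymethyl member's case and -78.9 kcal/mol in the methoxycarbonyloxy member's, so that the methoxycarbonyloxy member lies 2.5 kcal/mol lower.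

Subtracting the methoxymethyl member's reaction energy from the methoxycarbonyloxy member's gives the energy of a formal exchange: the methoxycarbonyloxy member's reaction forwards, the methoxymethyl member's backwards.

Between the gas phase and the conductor-like model of toluene the shifts in reaction energy are -0.4 kcal/mol for the methoxymethyl member, +0.1 kcal/mol for the methoxycarbonyloxy member; the difference between the two changes by 0.5 kcal/mol, from -3.0 kcal/mol to -2.5 kcal/mol.

Within the class (420 counted pairs from 327 reactions), the median shift of a reaction energy is 0.6 kcal/mol in size, the median change of a difference 0.2 kcal/mol; eight in ten differences change by 0.6 kcal/mol or less; a lower member can be named in the gas phase in 264 pairs: in the conductor-like model of toluene the same member is lower in 237, the other in none, and the call is too close in 27; this pair is part of that count.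

For one more pair from the class, carry the difference in the gas phase over unchanged; eight times out of ten the difference in the conductor-like model of toluene lies within 0.6 kcal/mol of that; in 237 of the 264 ranked pairs the lower member stays the same; single reaction energies are shifted at least twice as much, 0.6 kcal/mol against 0.2 kcal/mol in the median; the accuracy of the continuum model is not what these counts test.

Held against that rule, this pair's difference changes by 0.5 kcal/mol, within the rule's 0.6 kcal/mol; and the methoxycarbonyloxy member keeps the lower reaction energy from the gas phase to the conductor-like model of toluene.

How often such an estimate holds was counted on some computed cases of the class; for further cases it may hold less often.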